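The question: follow the step `C[N+:1](=[CH2:7])[C-:2](C#N)[C:9](C1CCC1)=[O:4]>>C[N:1]1[CH2:7][O:4][C:9](C2CCC2)=[C:2]1C#N` from left to right, name the bonds that change, and state where the transition state lies and how high its barrier is.

One bond has to be made, C7-O4, and none has to be broken outright. C7-O4 forms between the methylene carbon C7 and the carbonyl oxygen O4. In the same step N1-C7 drops to a single bond, C9-O4 drops to a single bond, and C2-C9 rises to a double bond. The step drawn here, read from left to right, is a ring closure of an acyl azomethine ylide to a 4-oxazoline.

Read the reactant atom by atom. N1 carries the methyl group and a formal positive charge; it is double-bonded to C7 and single-bonded to C2. C2 carries a formal negative charge, the cyano group and the carbonyl carbon C9. C9 bears the cyclobutyl ring and the oxygen O4. The atoms C7, N1, C2, C9 and O4 form an open chain, so joining its two ends closes a ring.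

The drawn product holds a five-membered ring. Its atoms, in order, are N1, C7, O4, C9 and C2. N1 is now neutral and is bonded to the methyl group, C7 and C2. C7 is still a methylene carbon, now bonded to N1 and O4. O4 is a ring oxygen bonded to C7 and C9. C2 keeps the cyano group and C9 keeps the cyclobutyl ring.

For the bonds, bond orders are Wiberg bond orders in the IAO basis. For the energies, barriers are counted from the minimum at the reactant end of the path; unless something else is named they are given in electronic energy, in the gas phase, at B3LYP-D3(BJ)/def2-SVP. The path runs in one stage.

Begin with the two atoms of the new bond, C7 and O4. 2% into the stretch of the path in which the bonds change, the electronic energy at B3LYP-D3(BJ)/def2-SVP in the gas phase stands at 6.5 kcal/mol above the minimum at the reactant end of the path; C7-O4 is 2.44 Å long (bond order 0.14).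

Where does the transition state lie? The transition state comes at 48% of the stretch of the path in which the bonds change.

How high is the barrier? The calculation gives a barrier in electronic energy above the minimum at the reactant end of the path at B3LYP-D3(BJ)/def2-SVP in the gas phase that comes to 8.7 kcal/mol, and beside it stands a barrier in electronic energy above the minimum at the reactant end of the path at ωB97M-V/def2-TZVP//B3LYP-D3(BJ)/def2-SVP in the gas phase that comes to 6.7 kcal/mol.

How far has the bond change come at the transition state? Judged by how far the bond change has come at the transition state, 33% (under 40% early, over 60% late), the transition state is early; the per cent of the stretch says where it lies on the way, which is another measure.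

Where on the stretch does C7-O4 pass the middle of its change? C7-O4 reaches half of its change at 62% of the stretch of the path in which the bonds change.

The bond to read once more is C7-O4. 76% into the stretch of the path in which the bonds change, the electronic energy at B3LYP-D3(BJ)/def2-SVP in the gas phase stands at 5.1 kcal/mol above the minimum at the reactant end of the path; C7-O4 is 1.75 Å long (bond order 0.65). At 76% of that stretch the path is not yet at its end: the energy there lies 9.1 kcal/mol above the minimum at the product end of the path. The step has a reaction energy in electronic energy between the minima at the two ends of the path at B3LYP-D3(BJ)/def2-SVP in the gas phase that comes to -4.0 kcal/mol.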